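Two bonds have to form and one has to break in `O=[N+]([O-])c1cccc([C:3]#[CH:7])c1.C[BH:2]C>>C[B:2](C)[C:3](c1cccc([N+](=O)[O-])c1)=[CH2:7]`: C3-B2 and C7-H2 form, and B2-H2 breaks. The bond C3-C7 is drawn triple on the left and double on the right.

The step drawn here, read from left to right, is a hydroboration of an alkyne by a free monomeric borane, boron and hydrogen adding to one side over four centres.

Partner A is `[CH:7]#[C:3]c1cccc([N+](=O)[O-])c1`, which bears C3 and C7, and partner B is `C[BH:2]C`, which bears B2 and H2. C3 carries a benzene ring with a nitro group in the meta position, and C7 is the terminal carbon with one hydrogen of its own. B2 carries two methyl groups besides H2. In the product, boron stands on the ring-bearing carbon C3, and the former H2 stands on C7.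

The drawing leaves open what these bonds look like at the saddle point. How long are they there? The optimised structure has lengths of 1.81 Å for C3-B2 and 1.76 Å for C7-H2 and 1.26 Å for B2-H2 at the transition state. Beside these stand a B2-H2 distance of 1.22 Å at the reactant end of the path, a C3-B2 distance of 1.58 Å at the product end of the path and a C7-H2 distance of 1.09 Å.

How far has each bond travelled? The charges are IAO charges and the bond orders are of Wiberg's kind, in the IAO basis, at B3LYP-D3(BJ)/def2-SVP. C3-B2 has made 47% of its change in bond order at the transition state, C7-H2 has made 16% of its change in bond order, and B2-H2 has made 26% of its change in bond order.

Which of the two new bonds has come further? C3-B2 is further along than C7-H2 at the transition state, because the bond order of C7-H2 at the transition state, 0.15, is smaller than that of C3-B2, 0.49.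

Where between reactant and product does the saddle point lie? On average the three forming and breaking bonds stand at 30% of their change in bond order at the transition state, and this is an early transition state. How many stages does the change take? Along the path the bonds change in one stage.

Which partner gives up electrons on the way to this point? Partner A has given up 0.17 e of charge at the transition state, and partner B has taken up 0.17 e of charge at the transition state.

What does it cost to bend each partner into its shape at the saddle point? The setting, unless another is named: free energy (low modes after Grimme, 1 atm), ωB97X-D/def2-TZVP//B3LYP-D3(BJ)/def2-SVP, the gas phase, with a barrier measured from the separated molecules. The electronic distortion energy of partner A at B3LYP-D3(BJ)/def2-SVP in the gas phase, 6.2 kcal/mol, is smaller than that of partner B, 17.8 kcal/mol. Next comes an electronic interaction energy of -21.8 kcal/mol between the two distorted partners at the transition state at B3LYP-D3(BJ)/def2-SVP in the gas phase.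

How high is the barrier? The calculation gives a barrier that comes to 18.6 kcal/mol above the separated molecules, in free energy (low modes after Grimme, 1 atm) at ωB97X-D/def2-TZVP//B3LYP-D3(BJ)/def2-SVP in the gas phase.

And where does the step end? The step closes with a reaction energy of -33.7 kcal/mol between the separate, relaxed molecules of the two sides, in free energy (low modes after Grimme, 1 atm) at ωB97X-D/def2-TZVP//B3LYP-D3(BJ)/def2-SVP in the gas phase.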